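The forecaster thought at once of a four-centre addition, and it pictured the amine nitrogen attacking the nitroso nitrogen while the hydrogen moved across to oxygen. I keep that thought aside for a moment and look at the drawings myself.

Two molecules. Partner A is `C/C=C\[NH2:4]`, which bears N4 and H4, and partner B is `C[N:1]=[O:5]`, which bears N1 and O5. The whole step is `C[N:1]=[O:5].C/C=C\[NH2:4]>>C/C=C\[NH:4][N:1](C)[OH:5]`. I read off the changes. N1-N4 forms. O5-H4 forms. N4-H4 breaks. The reacting atoms N1, N4, H4 and O5 close a ring of four atoms at the transition state. The product is `C/C=C\NN(C)O`, with the hydrogen now on oxygen.

Now the forecaster's reasoning, step by step. The forecaster judged the two molecules to be well matched in polarity. It reasoned that oxygen should pull density out of the double bond to N1 and that the methyl group there would give little back. The forecaster thought the lone pair on N4 would be shared with the neighbouring carbon-carbon double bond, so the nitrogen should be a blunter nucleophile than that of a saturated amine. The forecaster argued that a four-membered arrangement would cost something in geometry, since the hydrogen would have to cross at an awkward angle. It reasoned that the reactivity of the nitroso group and the charge match should keep the barrier under that of additions to ordinary carbonyl groups. That was the route to its number for the barrier.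

On geometry, the forecaster expected the bond between the nitrogens to have come a good way at the saddle point. It reasoned that the distance would lie above a finished single bond and under a mere contact. The forecaster thought the hydrogen shift would trail the attack, so the bond from N4 to H4 should be stretched only in part. The hydrogen should still sit closer to N4 than to O5. From these two thoughts the forecaster concluded that the transition state would be central.

Now I turn to the optimised structures.

I begin with the bond between the nitrogens. The saddle point has N1-N4 at 1.62 Å at the transition state, and the path ends with N1-N4 at 1.38 Å at the product end of the path. The blind forecast of 1.75 Å for N1-N4 at the transition state came out 0.13 Å too long, which counts as a hit.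

Next the hydrogen. It starts with N4-H4 at 1.02 Å at the reactant end of the path, and the saddle point shows N4-H4 at 1.16 Å at the transition state. For this length, the forecast of 1.25 Å for N4-H4 came out 0.09 Å too long, which counts as a hit. On the oxygen side I find O5-H4 at 1.45 Å.

What moves at the top? The structure has a single imaginary frequency of 1462i cm-1. Within that mode, of the stretching of the three forming and breaking bonds in the imaginary mode, O5-H4 makes up 65%, and of the stretching of the three forming and breaking bonds in the imaginary mode, N1-N4 makes up 1%.

How far has each bond come? One convention is needed: the bond orders are of Wiberg's kind, in the IAO basis and the charges are IAO charges. Then N1-N4 stands at 76% of its change in bond order at the transition state. The hydrogen is another matter: N4-H4 stands at 35% of its change in bond order, and O5-H4 stands at 32% of its change in bond order. Over the set, the three forming and breaking bonds have made 47% of their change in bond order on average. Concerning the place of the saddle point on the path, the blind forecast that the transition state would be central holds: the saddle point is central.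

Charge has moved too: partner A has given up 0.48 e of charge at the transition state.

Now the energies. I fix the convention: the level is B3LYP-D3(BJ)/def2-SVP in the gas phase and the energies are given in electronic energy, unless something else is named; a barrier is counted from the complex of the two partners. The two ends of the path are linked by a reaction energy of -2.6 kcal/mol in electronic energy between the minima at the two ends of the path at B3LYP-D3(BJ)/def2-SVP in the gas phase. What does it cost to bend each molecule into shape? In the calculation, the electronic distortion energy of partner B at B3LYP-D3(BJ)/def2-SVP in the gas phase, 18.9 kcal/mol, is larger than that of partner A, 11.7 kcal/mol. The climb itself comes out as a barrier in electronic energy above the complex of the two partners at B3LYP-D3(BJ)/def2-SVP in the gas phase that comes to 45.1 kcal/mol. On that height, the blind forecast of 28.0 kcal/mol for the barrier in electronic energy above the complex of the two partners at B3LYP-D3(BJ)/def2-SVP in the gas phase came out 17.1 kcal/mol too low.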